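On seeing `CN1[C:4]2(O)[N:8]=[CH:9][CH:7]12`, the forecaster thought of a small fused bicycle ready to open. Let us draw it on the board. The methylated nitrogen, C4 and C7 make a three-membered ring. C4, N8, C9 and C7 make a four-membered ring. The two rings share the C4-C7 edge, C4 carries the hydroxyl group, and N8 and C9 are drawn with a double bond between them. The product `Cn1[c:4](O)[n:8][cH:9][cH:7]1` is a single five-membered ring with the same atoms around it. The only bond that breaks as drawn is C4-C7, so the two small rings merge into one.

Now the reasoning from the structures alone. The forecaster reasoned that the shared bond would be the weakest one in the molecule, since both of its carbons sit in two small rings. It reasoned that the hydroxyl oxygen and the two nitrogens next to C4 should support positive character there as the bond stretches. The forecaster thought that C7 would be supported too, by the methylated nitrogen and by the neighbouring double bond. The forecaster argued that the product should lie a long way below the reactant. From that it inferred that the saddle point should come early, with the bond stretched only partway and the ring not yet flattened. A low barrier was expected on the same grounds.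

We turn to the calculation and begin with geometry. The path starts with a C4-C7 distance of 1.49 Å at the reactant end of the path. At the saddle point the calculation gives a C4-C7 distance of 1.73 Å at the transition state, and the vibrational analysis there gives a single imaginary frequency of 725i cm-1. On the course of the path, the path has a single stage.

How far has the bond gone by then? A word on definitions: charges are IAO charges and bond orders are Wiberg bond orders in the IAO basis, at B3LYP-D3(BJ)/def2-SVP. The calculation gives a C4-C7 bond order of 0.51 at the transition state, and C4-C7 has made 48% of its change in bond order. Around the four-membered ring we find a C7-C9 bond order of 1.20, a C9-N8 bond order of 1.59 and a C4-N8 bond order of 0.99.

What happens to the charge on the two carbons? For C4 the calculation gives a charge of 0.40 e on C4 at the reactant end of the path and then a charge of 0.52 e on C4 at the transition state. For C7 it gives a charge of -0.16 e on C7 at the reactant end of the path and then a charge of -0.28 e on C7 at the transition state.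

Now we need energies, and the convention comes with them: energies are given in electronic energy at M06-2X/def2-TZVP//B3LYP-D3(BJ)/def2-SVP in the gas phase, unless something else is named, and a barrier is counted from the minimum at the reactant end of the path. For the opening of the bicycle the calculation gives a barrier of 12.1 kcal/mol in electronic energy above the minimum at the reactant end of the path at M06-2X/def2-TZVP//B3LYP-D3(BJ)/def2-SVP in the gas phase. For the whole step it gives a reaction energy of -84.3 kcal/mol in electronic energy between the minima at the two ends of the path at M06-2X/def2-TZVP//B3LYP-D3(BJ)/def2-SVP in the gas phase.

That leaves the three commitments, which we take one at a time on the board. On the height of the climb, the blind forecast of 14.0 kcal/mol for the barrier in electronic energy above the minimum at the reactant end of the path at M06-2X/def2-TZVP//B3LYP-D3(BJ)/def2-SVP in the gas phase came out 1.9 kcal/mol too high, which counts as a hit. On the length of the opening bond, the blind forecast of 1.95 Å for C4-C7 at the transition state came out 0.22 Å too long. On the place of the saddle point along the path, the blind forecast that the transition state would be early does not hold: the saddle point is central.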